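How high a barrier stands between these two molecules and their ring? The step as drawn is `CC(C)(C)[N:5]=[N+:2]=[N-:1].FC(F)C[C:9]#[CH:6]>>CC(C)(C)[n:5]1[n:2][n:1][cH:6][c:9]1CC(F)F`. As drawn, from left to right, this step is a 1,3-dipolar cycloaddition of an azide to an alkyne. Partner A is `CC(C)(C)[N:5]=[N+:2]=[N-:1]`, which bears N1, N2 and N5, and partner B is `[CH:6]#[C:9]CC(F)F`, which bears C6 and C9.

Start with the drawing. N5 carries the tert-butyl group. C9 carries the difluoroethyl chain, joined through its methylene end, and C6 carries a hydrogen. Two bonds form, N5-C9 and N1-C6, and no bond is drawn as breaking. The product is a ring of five atoms, with the tert-butyl group and the chain on neighbouring ring atoms. So N5-C9 joins the two substituted atoms, while N1-C6 joins the end nitrogen to the carbon with the hydrogen.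

That leaves the open matters. Does the path stop at an intermediate on the way, or do all the bonds change in one stage? Along the path the bonds change in one stage. How close are the reacting atoms at the top of the climb? The optimised structure has N5-C9 at 2.26 Å and N1-C6 at 2.06 Å at the transition state. For scale, the finished ring has N5-C9 measuring 1.37 Å at the product end of the path and N1-C6 measuring 1.36 Å.

Lengths alone leave open how much bonding is there. Charges are IAO charges and bond orders are Wiberg bond orders in the IAO basis, at B3LYP-D3(BJ)/def2-SVP. The new contacts carry a bond order of 0.26 for N5-C9 at the transition state and a bond order of 0.35 for N1-C6. How far has each come? N5-C9 has covered 21% of the way to its product bond order, and N1-C6 has covered 26% of the way to its product bond order. On average the two forming bonds stand at 23% of their change in bond order. And the bonds that the partners bring along? In the calculation these show a bond order of 1.48 for N5-N2, a bond order of 2.06 for N2-N1 and a bond order of 2.51 for C9-C6. Where does all this place the top of the climb, between the starting materials and the ring? The transition state is early.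

Now the cost. Read every energy as electronic energy at ωB97M-V/def2-TZVP on geometries from B3LYP-D3(BJ)/def2-SVP in the gas phase unless the sentence names something else, and every barrier as measured from the separated molecules. What does it take to bend each partner into shape? The electronic distortion energy of partner B at B3LYP-D3(BJ)/def2-SVP in the gas phase, 9.4 kcal/mol, is smaller than that of partner A, 19.0 kcal/mol. Once bent, the partners meet with an electronic interaction energy of -13.7 kcal/mol between the two distorted partners at the transition state at B3LYP-D3(BJ)/def2-SVP in the gas phase. How high is the climb, then? The calculation arrives at a barrier in electronic energy above the separated molecules at ωB97M-V/def2-TZVP//B3LYP-D3(BJ)/def2-SVP in the gas phase that comes to 20.7 kcal/mol. And where does the step end? The ring closes with a -70.5 kcal/mol reaction energy in electronic energy between the separate, relaxed molecules of the two sides at ωB97M-V/def2-TZVP//B3LYP-D3(BJ)/def2-SVP in the gas phase.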